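`c1ccc(-[n:6]2[n:5][n:4][c:9](-c3cccnc3)[n:8]2)cc1`

C9-N4 and N6-N5 are the two bonds that break in `c1ccc(-[n:6]2[n:5][n:4][c:9](-c3cccnc3)[n:8]2)cc1>>c1ccc([N-:6][N+:8]#[C:9]c2cccnc2)cc1.[N:5]#[N:4]`, and the drawing marks no new bond between atoms that start apart.

The step drawn here, read from left to right, is a loss of dinitrogen from a 2-substituted tetrazole to a nitrile imine.

What is the reactant? It is a five-membered ring of four nitrogen atoms and one carbon atom. Going round it, N6 is bonded to N5, N5 to N4, N4 to C9, C9 to N8, and N8 back to N6.

What sits on that ring? N6 carries a phenyl group. C9 carries a pyridine ring, bound through a carbon that is separated from the pyridine nitrogen by one further carbon. N5, N4 and N8 carry no substituent.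

Which atoms make up the small product? They are N5 and N4, neighbours in the reactant. In the dinitrogen molecule on the right of the arrow, N5-N4 is drawn as a triple bond.

What does the larger product look like? It is an open chain of three atoms in the order N6, N8, C9, with the phenyl group at the N6 end and the pyridine ring at the C9 end. N6 bears a formal negative charge and N8 a formal positive charge. C9-N8 is drawn as a triple bond.

Every structure stays as optimised in the gas phase; a solvent model changes the energy alone; each barrier stands above the reactant at its lowest located minimum; all barriers rest on electronic energies from B3LYP-D3(BJ)/def2-SVP. The barrier of this step is 38.7 kcal/mol in the gas phase, 40.1 kcal/mol in a conductor-like polarizable continuum model of acetonitrile: the change of medium shifts the barrier by +1.4 kcal/mol. Across the 274 steps counted in this class, a median shift of +3.0 kcal/mol is found, and a span of +1.0 kcal/mol to +3.6 kcal/mol for eight of ten; this step belongs to those counted and lies within that span. For a further step that belongs to this class, to get the barrier in the conductor-like model of acetonitrile, add 3.0 kcal/mol to the one in the gas phase, the margin being 2.0 kcal/mol, the farthest that the span runs from its median; the margin takes up the spread of the shift: how near a continuum model comes to a real solvent is another matter; more than half of the median shift is margin here (2.0 kcal/mol of 3.0 kcal/mol): the direction carries to a further step, the size much less so. Taking this step as the case, 38.7 kcal/mol plus 3.0 kcal/mol is 41.7 kcal/mol; computed in the conductor-like model of acetonitrile, the barrier is 40.1 kcal/mol, and that leaves 1.6 kcal/mol, inside the margin; with nothing added the gap would be 1.4 kcal/mol: on this step the rule does worse than leaving the barrier as it is.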